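The 3-chlorophenyl member: `O=[C:5]1[CH2:9][C:1](c2cccc(Cl)c2)=[C:3](Cl)[CH2:6][O:8]1>>O=[C:5]=[O:8].Clc1cccc([C:1](=[CH2:9])[C:3](Cl)=[CH2:6])c1`

The methoxy member: `CO[C:1]1=[C:3](Cl)[CH2:6][O:8][C:5](=O)[CH2:9]1>>CO[C:1]([C:3](Cl)=[CH2:6])=[CH2:9].O=[C:5]=[O:8]`

The two reactions drawn here belong to one class: read from left to right, each is a retro-hetero-Diels-Alder loss of carbon dioxide from a 3,6-dihydro-2-pyranone to a diene.

Both reactions start from the same six-membered ring, a cyclic ester with one carbon-carbon double bond in it and a chlorine on that double bond. Going round the ring from the carbonyl carbon C5, the atoms run C9, C1, C3, C6 and O8, and O8 is bonded to C5. C9 and C6 are methylene carbons, C1 and C3 are joined by the double bond, and the ring chlorine sits on C3. In each reaction two bonds break, C9-C5 and C6-O8, and the ring opens into two molecules. C5 leaves with O8 and its carbonyl oxygen, and O8-C5 rises to a double bond, which gives carbon dioxide. The remaining four ring carbons make up a chain: C9-C1 rises to a double bond, C3-C6 rises to a double bond, and C1-C3 drops to a single bond. That chain is the diene, with methylene ends at C9 and C6 and the chlorine on C3. The one group that changes is the substituent on C1. The 3-chlorophenyl member has a benzene ring bonded there through carbon, with a second chlorine at the meta position of that ring. The methoxy member has an oxygen bonded there, and that oxygen carries a methyl. C1 is in neither breaking bond, and it is directly bonded to C9, which loses its bond to C5.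

Both kinds of energy are computed on one set of geometries, optimised at B3LYP-D3(BJ)/def2-SVP, with the harmonic frequencies from there; no lower barrier is named where the two lie within 1.0 kcal/mol; the level and the medium stay the same throughout: B3LYP-D3(BJ)/def2-SVP, in the gas phase; a barrier means, for both members, the height above the reactant at its lowest located minimum; the free energies are for 298.15 K, each molecule taken as an ideal gas at 1 atm. The 3-chlorophenyl member comes to a barrier of 39.4 kcal/mol in electronic energy, the methoxy member to one of 32.5 kcal/mol; the gap is 6.9 kcal/mol, and the lower barrier is the methoxy member's. In free energy the calculation gives 37.4 kcal/mol for the 3-chlorophenyl member and 31.0 kcal/mol for the methoxy member, a gap of 6.4 kcal/mol with the methoxy member as the lower. With the change of the kind of energy the 3-chlorophenyl member's barrier moves by -2.0 kcal/mol and the methoxy member's by -1.5 kcal/mol; taken as the methoxy member's barrier less the 3-chlorophenyl member's, the gap is -6.9 kcal/mol in electronic energy and -6.4 kcal/mol in free energy, a move of 0.5 kcal/mol. For the 387 pairs counted in this class, which 306 reactions make up, the median size of a barrier's move is 2.1 kcal/mol, that of a gap's move 0.5 kcal/mol; 1.1 kcal/mol or less is the move of eight gaps in ten; of the 267 pairs whose gap is called in electronic energy, the order in free energy is the same in 242, the reverse in 1 and too close to call in 24; this pair is one of those counted. If a further pair of this class is in question, the gap in free energy is usually found within 1.1 kcal/mol of the gap in electronic energy; against a gap's 0.5 kcal/mol, a barrier's own median move is 2.1 kcal/mol: twice as much or more; none of these numbers says how accurate the harmonic treatment is. For this pair the gap's move is 0.5 kcal/mol: within the 1.1 kcal/mol that covers eight cases of ten; and the order stands: the lower barrier is the methoxy member's in electronic energy and in free energy.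

How often such an estimate holds was counted on some computed cases of the class; for further cases it may hold less often.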